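`C1CC1[C:7]#[N+:1][O-:9].COC[C:2]#[CH:5]>>COC[c:2]1[o:9][n:1][c:7](C2CC2)[cH:5]1`

`Fc1ccccc1[C:7]#[N+:1][O-:9].COC[C:2]#[CH:5]>>COC[c:2]1[o:9][n:1][c:7](-c2ccccc2F)[cH:5]1`

The two reactions drawn here belong to one class: read from left to right, each is a 1,3-dipolar cycloaddition of a nitrile oxide to an alkyne.

One thing changes between the two drawings: the group on C7 is a cyclopropyl ring in the cyclopropyl member and a 2-fluorophenyl ring in the 2-fluorophenyl member. In the cyclopropyl member, C7 carries a three-membered carbon ring through one of its ring carbons. In the 2-fluorophenyl member, C7 carries a benzene ring, with the fluorine on the ring carbon next to the point of attachment. Everything else is the same in both. C7 is triple-bonded to N1, and N1 carries O9; N1 holds the positive charge and O9 the negative one. The partner is the same small ether in both members: C2 and C5 are the two carbons of a terminal triple bond, C5 bears a hydrogen, and C2 bears a methylene group linked through oxygen to a methyl group. Two bonds form, C7-C5 and O9-C2, and the drawing shows none breaking. The changed group sits directly on C7, one of the two atoms of the nitrile oxide that gain a new bond to the partner. The products are two isoxazoles. In each, C2, O9, N1, C7 and C5 make up a five-membered ring, with the methoxymethyl group on C2, a hydrogen on C5, and the cyclopropyl or 2-fluorophenyl group on C7.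

The numbers compared are electronic energies in the gas phase; gaps of 1.0 kcal/mol or less are left uncalled; both levels are asked on one set of geometries, optimised at B3LYP-D3(BJ)/def2-SVP; the two barriers have one kind of zero: the separated molecules.

For the cyclopropyl member the barrier at B3LYP/def2-SVP is 13.4 kcal/mol, for the 2-fluorophenyl member it is 14.7 kcal/mol; the cyclopropyl member's is the lower by 1.3 kcal/mol.

At B3LYP-D3(BJ)/def2-SVP the barrier is 8.1 kcal/mol for the cyclopropyl member and 9.1 kcal/mol for the 2-fluorophenyl member; with 1.0 kcal/mol between the two, the barriers are too close to call.

From B3LYP/def2-SVP to B3LYP-D3(BJ)/def2-SVP the cyclopropyl member's barrier moves by -5.3 kcal/mol and the 2-fluorophenyl member's by -5.6 kcal/mol; the gap between the two, counted as the 2-fluorophenyl member's barrier less the cyclopropyl member's, changes from +1.3 kcal/mol to +1.0 kcal/mol, by 0.3 kcal/mol.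

With 101 pairs of 82 reactions of this class counted, by size, the median move is 6.1 kcal/mol for a barrier and 0.5 kcal/mol for a gap, and eight gaps of ten move by 1.0 kcal/mol or less; 51 of the pairs have a gap that is called at B3LYP/def2-SVP: at B3LYP-D3(BJ)/def2-SVP the order is kept in 40 of these, turned round in none and too close to call in 11; this pair is one of those counted.

For a further pair of this class, the gap at B3LYP/def2-SVP stands for the gap at B3LYP-D3(BJ)/def2-SVP, give or take 1.0 kcal/mol in eight cases of ten; a single barrier is another matter: its median move, 6.1 kcal/mol, is at least twice the gap's, 0.5 kcal/mol; these numbers are on the change of level alone, not on how true either level is.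

This pair's gap moves by 0.3 kcal/mol, within the 1.0 kcal/mol that eight of ten keep; the order of the two is called at B3LYP/def2-SVP and too close to call at B3LYP-D3(BJ)/def2-SVP.

How often such an estimate holds was counted on some computed cases of the class; for further cases it may hold less often.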